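How far does the barrier of this ring closure move when the group on the methylene next to the alkyne is changed, and what moves with it?

Let us start with the drawing, taking the 2-pyridyl member as our example: `C[C:1](C)=[S+:8][O-:2].c1ccc(C[C:6]#[CH:9])nc1>>C[C:1]1(C)[S:8][O:2][CH:9]=[C:6]1Cc1ccccn1`. On the left stands the sulfine `C[C:1](C)=[S+:8][O-:2]`. Its carbon C1 carries two methyl groups and a double bond to S8, and S8 carries O2. The formal positive charge sits on S8 and the formal negative charge on O2. This partner is the same in all five members. The alkyne has a hydrogen on its terminal carbon C9, and its internal carbon C6 carries a methylene. That methylene in turn carries the group that varies. The reacting atoms themselves therefore bear the same neighbours throughout, and the variation sits one saturated carbon away from C6.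

Now look at what has to happen. C1 has to bond to C6, and O2 has to bond to C9. Those are the two new bonds. As they form, C1-S8 drops to a single bond and C6-C9 drops to a double bond. The drawn product has a ring of five atoms: C1, C6, C9, O2 and S8. At the transition state of every member, the reacting atoms form a ring of five atoms as well.

Next, the group on the methylene. The 2-pyridyl member starts from `C#CCc1ccccn1`, where the methylene is bonded to a carbon of a pyridine ring and the ring nitrogen is bonded to that same ring carbon. The 3-pyridyl member starts from `C#CCc1cccnc1`, where one ring carbon stands between the ring nitrogen and the carbon that carries the methylene. In the acetyl(methyl)amino member, `C#CCN(C)C(C)=O`, the methylene is bonded to a nitrogen with a methyl and an acetyl group. In the dimethylcarbamoyl member, `C#CCC(=O)N(C)C`, it is bonded to a carbonyl carbon whose nitrogen carries two methyl groups. The tert-butyl member, `C#CCC(C)(C)C`, has a carbon with three methyl groups on the methylene. As drawn, that makes three sets: two pyridine rings, two amide groups with a carbonyl oxygen, and one group of carbon and hydrogen alone.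

What would someone predict from these drawings? The forecaster reasoned that the saturated carbon would cut off conjugation with the alkyne. It thought that the group could then act through its inductive pull, its size near C6 and any contact with the approaching partner. The forecaster judged the sulfine an electron-rich partner, and it reasoned that an alkyne poorer in electrons should meet a lower barrier. The forecaster expected that the dimethylcarbamoyl member would lie lowest, since its group should pull hardest and its carbonyl oxygen might lean toward the partly positive sulfur. The forecaster expected that the acetyl(methyl)amino member would come next, with an electronegative nitrogen on the methylene and a carbonyl oxygen on offer. The forecaster thought that both pyridyl groups would withdraw weakly through the ring nitrogen. It reasoned that the nitrogen of the 2-pyridyl group could reach toward the sulfur, so that member should sit below the 3-pyridyl member. The forecaster expected that the tert-butyl member would have the highest barrier, since its group should release electrons, offer no heteroatom contact and add size close to C6.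

Now to the calculation. The level is ωB97M-V/def2-TZVP//B3LYP-D3(BJ)/def2-SVP in the gas phase and the energies are given in electronic energy, unless something else is named; a barrier is counted from the separated molecules. The blind forecast that the barriers would rise in the order the dimethylcarbamoyl member, the acetyl(methyl)amino member, the 2-pyridyl member, the 3-pyridyl member and the tert-butyl member holds as far as the calculation tells them apart: in rising order of the barrier in electronic energy above the separated molecules at ωB97M-V/def2-TZVP//B3LYP-D3(BJ)/def2-SVP in the gas phase: the acetyl(methyl)amino member, 23.4 kcal/mol, and the dimethylcarbamoyl member, 24.2 kcal/mol, and the 2-pyridyl member, 24.3 kcal/mol, and the 3-pyridyl member, 24.4 kcal/mol, about the same; the tert-butyl member, 25.8 kcal/mol. The five barriers span a range of 2.4 kcal/mol between the lowest and the highest value of the barrier in electronic energy above the separated molecules at ωB97M-V/def2-TZVP//B3LYP-D3(BJ)/def2-SVP in the gas phase in the series. The method used for the geometries supplies a second set of barriers, with a range of 3.8 kcal/mol between the lowest and the highest value of the barrier in electronic energy above the separated molecules at B3LYP-D3(BJ)/def2-SVP in the gas phase in the series.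

Now one quantity at a time. Does the reaction energy go along with the barrier? In rising order of the reaction energy in electronic energy between the separate, relaxed molecules of the two sides at ωB97M-V/def2-TZVP//B3LYP-D3(BJ)/def2-SVP in the gas phase: the acetyl(methyl)amino member, -50.5 kcal/mol; the dimethylcarbamoyl member, -48.5 kcal/mol; the 3-pyridyl member, -47.4 kcal/mol, and the 2-pyridyl member, -47.3 kcal/mol, about the same; the tert-butyl member, -43.4 kcal/mol.

And the geometry at the saddle point? Begin with the new bond to oxygen: in rising order of the length of O2-C9 at the transition state: the dimethylcarbamoyl member, 2.00 Å; the acetyl(methyl)amino member, 2.04 Å, and the 2-pyridyl member, 2.05 Å, and the 3-pyridyl member, 2.05 Å, and the tert-butyl member, 2.05 Å, about the same. For the new carbon-carbon bond, the optimised structures have C1-C6 measuring 2.35 Å at the transition state of the dimethylcarbamoyl member and C1-C6 measuring 2.33 Å at the transition state of the acetyl(methyl)amino member. The next two structures have C1-C6 measuring 2.30 Å at the transition state of the 2-pyridyl member and C1-C6 measuring 2.31 Å at the transition state of the 3-pyridyl member. The remaining structure has C1-C6 measuring 2.31 Å at the transition state of the tert-butyl member.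

Lengths lead on to bond orders. The bond orders are of Wiberg's kind, in the IAO basis, at B3LYP-D3(BJ)/def2-SVP. With that measure, the transition state is early in all five members. Here are two of the members in detail. C1-C6 has made 31% of its change in bond order at the transition state of the dimethylcarbamoyl member, and O2-C9 has made 34% of its change in bond order. O2-C9 and C1-C6 are about equally far along at the transition state of the dimethylcarbamoyl member. Now the second one. C1-C6 has made 32% of its change in bond order at the transition state of the tert-butyl member, and O2-C9 has made 31% of its change in bond order. At the transition state of the tert-butyl member, C1-C6 and O2-C9 are about equally far along.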